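Notes for later, on the azide step. The forecaster had the two structures in front of it, along with the bonds that change, the level and the medium, but it had no energy, no geometry and no charge from the calculation. So start where it started, with the drawing: `COC(=O)[N:8]=[N+:7]=[N-:3].COC(=O)O[CH:4]=[CH2:5]>>COC(=O)O[C@H:4]1[N:3]=[N:7][N:8](C(=O)OC)[CH2:5]1`.

As drawn, from left to right, this step is a 1,3-dipolar cycloaddition of an azide to an alkene.

Partner A is `COC(=O)[N:8]=[N+:7]=[N-:3]`, which bears N3, N7 and N8, and partner B is `[CH2:5]=[CH:4]OC(=O)OC`, which bears C4 and C5.

Reading the labels: N8 carries the methoxycarbonyl group, N7 is the middle nitrogen and N3 is the free terminal one. C4 carries the carbonate oxygen and C5 is the bare methylene end. N8-C5 forms and N3-C4 forms, and these two new bonds close a ring of five atoms: C4, N3, N7, N8 and C5. In the drawing, N8-N7 drops to a single bond and C5-C4 drops to a single bond.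

Three questions to carry along: how long the forming bonds are at the saddle point, how far along the path it sits, and how high it stands.

The forecaster reasoned that the group on N8 would pull electron density out of the azide and lower its orbital energies; it reasoned that the carbonate oxygen would push density onto C5. It expected the main orbital interaction to be the alkene donating into the azide. The forecaster mistook N8 for the most electrophilic end, which in an azide is the terminal nitrogen, here N3, and argued that C5 would be the nucleophilic end of the alkene. It concluded that N8-C5 would be the shorter forming bond. It expected N3-C4 to stay longer, since C4 would bear the oxygen and resist the approach of N3.

For the height, the forecaster thought that this pairing would narrow the orbital gap and bring the barrier down from that of an unactivated case. The forecaster judged both groups to be moderate in strength, so that relief should stay limited. On the position, it expected the azide to be only partly bent and both forming bonds to be still long. The forecaster concluded that the transition state would be central, roughly midway along the path.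

Now the calculation. The optimised saddle point has a single imaginary frequency of 416i cm-1. N8-C5 makes up 43% of the stretching of the two forming bonds in the imaginary mode, and N3-C4 makes up 57% of the stretching of the two forming bonds in the imaginary mode.

Lengths next, beginning at the substituted nitrogen. The structure has N8-C5 at 2.10 Å at the transition state. The forecast of 2.10 Å for N8-C5 came out exactly right, which counts as a hit. At the oxygen-bearing carbon the structure has N3-C4 at 2.17 Å. The forecast of 2.32 Å for N3-C4 came out 0.15 Å too long, which counts as a hit. For scale, the calculation has N8-C5 at 1.46 Å at the product end of the path and N3-C4 at 1.48 Å.

To say how far the bonds have come, I need a convention: charges are IAO charges and bond orders are Wiberg bond orders in the IAO basis, at B3LYP-D3(BJ)/def2-SVP. The forming bonds show N8-C5 with a bond order of 0.35 at the transition state and N3-C4 with a bond order of 0.34. The old skeleton of the partners carries N8-N7 with a bond order of 1.36, C5-C4 with a bond order of 1.52 and N7-N3 with a bond order of 2.16. Along the path the bonds change in one stage, and along the path N8-C5 and N3-C4 change together. Across the forming pair the saddle point has a synchronicity of 0.99 at the transition state. N8-C5 has covered 36% of the way to its product bond order at the transition state, and N3-C4 has covered 35% of the way to its product bond order. On average the two forming bonds stand at 35% of their change in bond order. The blind forecast that the transition state would be central does not hold: this is an early transition state.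

A quick look at charge between the partners: partner B has given up 0.07 e of charge at the transition state, and partner A has taken up 0.07 e of charge at the transition state.

Now the energies. What follows is electronic energy at ωB97M-V/def2-TZVP on geometries from B3LYP-D3(BJ)/def2-SVP in the gas phase, with each barrier counted from the separated molecules, wherever nothing else is named. Over the whole step the calculation gives a -30.6 kcal/mol reaction energy in electronic energy between the separate, relaxed molecules of the two sides at ωB97M-V/def2-TZVP//B3LYP-D3(BJ)/def2-SVP in the gas phase. For the saddle point, split the cost by partner: the electronic distortion energy of partner B at B3LYP-D3(BJ)/def2-SVP in the gas phase, 10.1 kcal/mol, is smaller than that of partner A, 24.2 kcal/mol. The 24.2 kcal/mol of electronic energy to distort partner A, the 10.1 kcal/mol of electronic energy to distort partner B and the electronic interaction energy of -18.3 kcal/mol between them add up to the barrier of 16.0 kcal/mol in electronic energy above the separated molecules at B3LYP-D3(BJ)/def2-SVP in the gas phase. Last comes the climb that the third question asked about, a barrier that comes to 23.3 kcal/mol in electronic energy above the separated molecules at ωB97M-V/def2-TZVP//B3LYP-D3(BJ)/def2-SVP in the gas phase. The blind forecast of 18.0 kcal/mol for the barrier in electronic energy above the separated molecules at ωB97M-V/def2-TZVP//B3LYP-D3(BJ)/def2-SVP in the gas phase came out 5.3 kcal/mol too low.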